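In `O=[C:4]=[CH:3]/[CH:7]=[CH:8]\[CH:1]=[CH:6]\C(F)(F)F>>O=[C:4]1[CH:3]=[CH:7][CH:8]=[CH:1][C@@H:6]1C(F)(F)F` the one bond to be made is C4-C6, and no bond is drawn as broken. Take nothing on trust and count the rest off the drawing. C3-C7 rises to a double bond, and C8-C1 rises to a double bond. C4-C3 drops to a single bond, C7-C8 drops to a single bond, and C1-C6 drops to a single bond. The chain runs from C4 through C3, C7, C8 and C1 to C6. The drawn product has a ring of six atoms. On the left C4 holds two double bonds, one to the oxygen and one to C3; on the right the one to the oxygen remains. C6 carries the trifluoromethyl group on both sides of the arrow.

The step drawn here, read from left to right, is a six-electron ring closure of a dienylketene to a cyclohexa-2,4-dienone.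

A name is a claim to check against the atoms. The path gets walked from the reactant end. For the energies ahead, unless something else is named, an energy here is an electronic energy at B3LYP-D3(BJ)/def2-SVP in the gas phase, and a barrier is counted from the minimum at the reactant end of the path. For the bonds, bond orders are Wiberg bond orders in the IAO basis.

What separates C4 from C6 near the start of the stretch in which the bonds change? At 2% of the stretch of the path in which the bonds change the electronic energy at B3LYP-D3(BJ)/def2-SVP in the gas phase is 4.1 kcal/mol above the minimum at the reactant end of the path, with C4-C6 at 2.58 Å (bond order 0.07). How many stages does the path have? The path has a single stage. Where does the transition state lie? The transition state comes at 36% of the stretch of the path in which the bonds change. How far have the bond changes come at that spot? Judged by how far the bond changes have come, the transition state is early. How high does it stand? The calculation gives a barrier of 8.0 kcal/mol in electronic energy above the minimum at the reactant end of the path at B3LYP-D3(BJ)/def2-SVP in the gas phase. Beside it stands a barrier of 11.7 kcal/mol in electronic energy above the minimum at the reactant end of the path at ωB97M-V/def2-TZVP//B3LYP-D3(BJ)/def2-SVP in the gas phase.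

And C4-C6 itself: at which point of the stretch is it half changed? C4-C6 is half changed at 51% of the stretch of the path in which the bonds change. Now look at C4 and C6 again, on the far side of the transition state: how long is their bond there, and what order does it carry? At 48% of the stretch of the path in which the bonds change the electronic energy at B3LYP-D3(BJ)/def2-SVP in the gas phase is 6.5 kcal/mol above the minimum at the reactant end of the path, with C4-C6 at 2.11 Å (bond order 0.44). At 48% of that stretch the path is not yet at its end: the energy there lies 31.7 kcal/mol above the minimum at the product end of the path. The calculation finds a reaction energy of -25.2 kcal/mol in electronic energy between the minima at the two ends of the path at B3LYP-D3(BJ)/def2-SVP in the gas phase.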